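`C=CC[N+:2](=[CH2:7])[O-:1].N#C[C:5](C#N)=[CH2:9]`

Let us begin with the bonds. Two bonds have to be made: C7-C5 forms and O1-C9 forms. Nothing is broken outright. Now look at who brings what. The first molecule is `C=CC[N+:2](=[CH2:7])[O-:1]`. In it N2 carries a formal positive charge, O1 a formal negative one, and the methylene carbon C7 is drawn with a double bond to N2; an allyl group hangs on N2 as well. The second molecule is `N#C[C:5](C#N)=[CH2:9]`. Here C5 bears both cyano groups and C9 is a plain methylene end.

What comes out? The product is `C=CC[N:2]1[CH2:7][C:5](C#N)(C#N)[CH2:9][O:1]1`, a ring of five atoms as drawn, running N2, C7, C5, C9, O1 and back to N2. You can read the rest off the drawings. C7-N2 drops to a single bond, and C5-C9 drops to a single bond too. The allyl group and the two cyano groups are carried along untouched.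

So you have two ends of one molecule meeting two ends of the other. That leaves questions which the drawings cannot answer. Do the two new bonds close side by side, or one and then the other? Where on the path does the top of the hill lie? How high is it?

To follow this we need two conventions. For anything said about how much of a bond is there, bond orders are Wiberg bond orders in the IAO basis. For the energies, the level is B3LYP-D3(BJ)/def2-SVP in the gas phase and the energies are given in electronic energy, unless something else is named; a barrier is counted from the complex of the two partners.

Now walk along the path from the reactant end. Keep your eye on two distances, the one from the oxygen to the methylene end of the dicyano alkene and the one from C7 to the carbon with the cyano groups. Here is a point on the way up: at 25% of the stretch of the path in which the bonds change the electronic energy at B3LYP-D3(BJ)/def2-SVP in the gas phase is 4.5 kcal/mol above the complex of the two partners, with C7-C5 at 2.65 Å (bond order 0.10), O1-C9 at 1.98 Å (0.35).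

Set the two lengths and the two bond orders side by side for yourself. Which contact has your attention now?

Where is the summit? In the calculation, the transition state lies at 46% of the stretch of the path in which the bonds change. And how high is it? The optimised saddle point stands for a 7.3 kcal/mol barrier in electronic energy above the complex of the two partners at B3LYP-D3(BJ)/def2-SVP in the gas phase. A second energy on the same geometry comes out as a 7.1 kcal/mol barrier in electronic energy above the complex of the two partners at ωB97M-V/def2-TZVP//B3LYP-D3(BJ)/def2-SVP in the gas phase.

Now step over the top and look at the other side. The thing to watch is the carbon-carbon contact, and what has become of the oxygen's bond meanwhile. Here is the molecule on the way toward the ring: at 74% of the stretch of the path in which the bonds change the electronic energy at B3LYP-D3(BJ)/def2-SVP in the gas phase is 1.9 kcal/mol above the complex of the two partners, with C7-C5 at 2.07 Å (bond order 0.53), O1-C9 at 1.51 Å (0.86).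

Again, compare the entries with those you saw on the way up, pair by pair; you have everything you need in front of you.

That brings us back to the question we opened with. Do the two new bonds go side by side or in sequence? The computed path settles it: along the path O1-C9 changes before C7-C5.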